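`CC(=O)c1ccc(S[C:8]([O:5][CH2:9][CH:6]=[CH2:1])=[S:7])cc1`

Two bonds are at stake, S7-C1 and O5-C9, and here is the step that makes the one and breaks the other: `CC(=O)c1ccc(S[C:8]([O:5][CH2:9][CH:6]=[CH2:1])=[S:7])cc1>>CC(=O)c1ccc(S[C:8](=[O:5])[S:7][CH2:1][CH:6]=[CH2:9])cc1`. As drawn, from left to right, this step is a [3,3] rearrangement of an O-allylic thiono compound to the S-allylic thiolo compound, drawn as one step. What is the molecule on the left? Start at C8, which carries three heteroatoms: S7 by a double bond, O5 by a single bond, and a further sulfur by a single bond. That further sulfur is bonded to a benzene ring, and the ring carbon opposite it bears an acetyl group. O5 has C9 as its other neighbour. C9 is a methylene carbon joined to C6, a carbon with one hydrogen, and C6 is joined by a double bond to C1, a terminal methylene carbon. And the molecule on the right? There O5 is bonded to C8 alone, as the oxygen of a carbonyl group, while S7 is bonded to both C8 and C1. C1 is the methylene carbon on sulfur, and C9 is the terminal methylene carbon. What is new, and what is gone? S7-C1 is the new bond, and O5-C9 is lost. At C8, C8-O5 rises to a double bond and S7-C8 drops to a single bond. Along the three-carbon chain, C9-C6 rises to a double bond and C6-C1 drops to a single bond. Both levels are run on one set of geometries, from B3LYP-D3(BJ)/def2-SVP; all energies are electronic energies in the gas phase; each reaction energy is taken between the reactant and the product, each at its lowest located minimum. From M06-2X/def2-TZVP to ωB97M-V/def2-TZVP this step's reaction energy goes from -12.6 kcal/mol to -13.5 kcal/mol; that is a shift of -0.9 kcal/mol. Among the 344 steps counted for this class, shifts run from -1.8 kcal/mol to -1.1 kcal/mol in eight cases of ten, with a median of -1.4 kcal/mol; this step, one of those counted, lies over that span. With a further step of this class in hand, the reaction energy at ωB97M-V/def2-TZVP is estimated as the one at M06-2X/def2-TZVP less 1.4 kcal/mol, give or take 0.4 kcal/mol, as far as that span reaches from the median; the margin is on the shift between the two levels alone, not on how accurate either level is. Applied to this step, the rule turns -12.6 kcal/mol into -14.0 kcal/mol (less 1.4 kcal/mol), against -13.5 kcal/mol at ωB97M-V/def2-TZVP, 0.5 kcal/mol away, outside the margin.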